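The reaction is drawn as `[C:4](c1ccc(-c2sc(nc2)NC([C@@H]2CN(C#N)CC2)=O)cc1)#[CH:9].c1c(ccc(C[N:2]=[N+:8]=[N-:6])c1)F>>c1cc(-c2sc(nc2)NC(=O)[C@@H]2CN(CC2)C#N)ccc1-[c:4]1[cH:9][n:6][n:8][n:2]1Cc1ccc(F)cc1`. On the left, the substrate carries a terminal alkyne on a benzene ring: C4 is the ring-bound carbon and C9 bears the hydrogen. That benzene ring is joined to a thiazole. The thiazole carries an amide nitrogen, and the amide carbonyl stands on a pyrrolidine ring whose nitrogen bears a cyano group. In the fluorobenzyl azide, N2 is bonded to the benzylic carbon, N8 is the central nitrogen with a formal positive charge, and N6 is the terminal nitrogen with a formal negative charge. In the product, C9-N6 and C4-N2 are new bonds, and C4, C9, N6, N8 and N2 make up a five-membered ring. The aryl group on C4 and the fluorobenzyl group on N2 are neighbours on that ring.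

The reaction is a cycloaddition of an azide to a terminal alkyne that gives the 1,5-triazole.

The forecaster was given the drawings, the bonds that change, the method and what was asked, and no number. The forecaster reasoned that both new bonds would form in a single step. It expected the bending of the azide at N8 and of the alkyne to carry the cost of the barrier. The forecaster argued that little of this cost would be repaid at the transition state, because the aromatic ring should appear only past that point. The forecaster judged that the remote cyanamide, amide and thiazole groups would hardly matter. It expected the neighbouring aryl and benzyl groups to raise the barrier slightly. In the gas phase the two partners should attract each other through their aromatic rings, and the forecaster reasoned that part of this attraction would be lost at the saddle point. The forecaster concluded that this loss would add to the barrier. It expected the bond between the terminal carbon C9 and N6 to be the shorter forming bond, since C9 should be unhindered. It expected C4-N2 to be the longer one, since N2 should be shielded by the benzyl group and C4 could carry developing charge through the aryl ring.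

A neural network potential named OrbMol v2 yielded both energies and geometries. The potential was built to copy ωB97M-V with def2-TZVPD. A small network trained on related steps at the potential's target DFT level corrected geometries and energies alike. Gas-phase electronic energy is meant, measured from the partners' complex. The step as drawn has an energy of reaction of -66.3 kcal/mol between the path's two minima. The saddle point presents a 26.2 kcal/mol barrier. The blind forecast of 23.0 kcal/mol for the barrier came out 3.2 kcal/mol too low. Just one starting arrangement and conformer of the partners was followed.

In the product the computation yields a C9-N6 length of 1.36 Å at the path's product end and C4-N2 at 1.36 Å at the path's product end. GFN2-xTB yielded charges and Wiberg bond orders. For the two new bonds, the saddle point shows a C9-N6 bond order of 0.33 in the transition state beside a C4-N2 bond order of 0.22. The alkyne bond and the two azide bonds stand at a C9-C4 bond order of 2.51, an N2-N8 bond order of 1.48 and an N8-N6 bond order of 2.02. The geometry of the saddle point has C9-N6 of length 2.05 Å at the transition state. The guess of 2.13 Å for C9-N6 was 0.08 Å too long. For the bond at the substituted carbon, the same geometry has a C4-N2 length of 2.22 Å at the saddle. The forecast of 2.24 Å for C4-N2 turned out 0.02 Å too long.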